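Question: which bonds change in the step `N#Cc1ccc([C@@:7]2(C(F)(F)F)[CH2:8][C:1](=O)[O:9]2)cc1>>N#Cc1ccc([C:7](C(F)(F)F)=[CH2:8])cc1.O=[C:1]=[O:9]`, and what is its barrier in two kinds of calculation?

C7 of `N#Cc1ccc([C@@:7]2(C(F)(F)F)[CH2:8][C:1](=O)[O:9]2)cc1` bears a trifluoromethyl group and a phenyl ring with a cyano group para to C7, and it is also bonded to the ring atoms C8 and O9. As drawn, from left to right, this step is a loss of carbon dioxide from a beta-lactone ([2+2] cycloreversion to an alkene).

The lactone ring has four members, in the sequence C7, C8, C1, O9, and the bond from O9 back to C7 closes it. C7 carries no hydrogen and is the one stereocentre of the molecule, drawn with a single configuration. C8 is a methylene carbon with two hydrogens, placed between C7 and the carbonyl carbon C1. C1 bears an exocyclic oxygen through a double bond and the ring oxygen O9 through a single bond, and O9 links C1 to C7. No atom bears a formal charge on either side of the reaction.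

Two bonds of the ring break: C8-C1, between the methylene carbon and the carbonyl carbon, and C7-O9, between the substituted carbon and the ring oxygen. The one molecule becomes two. In the alkene `[CH2:8]=[C:7](c1ccc(C#N)cc1)C(F)(F)F`, C8-C7 rises to a double bond: C8 is now a methylene end, and C7, with its trifluoromethyl group and its phenyl ring, is no longer a stereocentre. In `O=[C:1]=[O:9]`, O9-C1 rises to a double bond, and C1 bears two doubly bonded oxygens. As drawn, no bond of the trifluoromethyl group, the phenyl ring or the cyano group changes.

Both barriers are electronic energies in the gas phase, counted from the reactant at its lowest located minimum, on geometries from B3LYP-D3(BJ)/def2-SVP. -1.0 kcal/mol: by so much this step's barrier moves from B3LYP/def2-SVP, 40.2 kcal/mol, to B3LYP-D3(BJ)/def2-SVP, 39.2 kcal/mol. Eight of ten of the 166 steps of its class computed alike show a move between -1.3 kcal/mol and -0.5 kcal/mol, with a median of -0.8 kcal/mol: this step lies inside that span. The barrier at B3LYP/def2-SVP with the class's median added came within 0.5 kcal/mol of the barrier at B3LYP-D3(BJ)/def2-SVP in eight of ten or more of these steps: allow for as much on a next step of the class. This step's own sum, 39.4 kcal/mol, misses its barrier at B3LYP-D3(BJ)/def2-SVP by 0.2 kcal/mol: within the allowance. With the geometries unchanged, a better level, ωB97M-V/def2-TZVP, gives this step a barrier of 47.3 kcal/mol.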